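Cyano member: `N#CC[C@@:2]1([Br:7])[N:4]=[N:5]1>>N#CC[C:2][Br:7].[N:4]#[N:5]`. Acetyl member: `CC(=O)C[C@:2]1([Br:7])[N:4]=[N:5]1>>CC(=O)C[C:2][Br:7].[N:4]#[N:5]`. Each of the two reactions drawn here, read from left to right, is a loss of dinitrogen from a diazirine to a carbene.

The single change: the cyano member carries a cyano group where the acetyl member carries an acetyl group. The rest of the two drawings is identical. Each reactant is a three-membered diazirine ring of C2, N4 and N5, with a double bond between N4 and N5. C2 is the ring's one carbon and holds two substituents outside the ring: Br7 and a methylene carbon. The changed group hangs on that methylene carbon and stands on no reacting atom; the methylene carbon lies between it and C2. In both reactions two bonds break, C2-N4 and C2-N5, and no new pair of atoms gets bonded. The products are dinitrogen, with N4 and N5 drawn joined by a triple bond, and a carbene at C2, with Br7 and the methylene side chain still on it.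

Either member's barrier starts from the reactant at its lowest located minimum; all barriers here are electronic energies in the gas phase; no structure is optimised anew for either level: the geometries are those of B3LYP-D3(BJ)/def2-SVP; a gap is called only where it is larger than 1.0 kcal/mol. At B3LYP-D3(BJ)/def2-SVP, the cyano member has a barrier of 33.7 kcal/mol and the acetyl member one of 35.0 kcal/mol; the gap is 1.3 kcal/mol, and the lower barrier is the cyano member's. At B3LYP-D3(BJ)/def2-TZVP one finds a barrier of 29.0 kcal/mol for the cyano member and of 29.7 kcal/mol for the acetyl member, a gap of 0.7 kcal/mol: too close to call. Set against B3LYP-D3(BJ)/def2-SVP, B3LYP-D3(BJ)/def2-TZVP moves the cyano member's barrier by -4.7 kcal/mol and the acetyl member's by -5.3 kcal/mol; taken as the acetyl member's barrier less the cyano member's, the gap is +1.3 kcal/mol at B3LYP-D3(BJ)/def2-SVP and +0.7 kcal/mol at B3LYP-D3(BJ)/def2-TZVP, a move of 0.6 kcal/mol. Among 102 counted pairs that 78 reactions of the class form, a barrier's move has a median size of 4.3 kcal/mol, a gap's move one of 0.3 kcal/mol, and eight of ten gaps move by no more than 0.7 kcal/mol; the order that is called at B3LYP-D3(BJ)/def2-SVP, in 60 pairs, stands at B3LYP-D3(BJ)/def2-TZVP in 58, is turned round in none and is too close to call in 2; this pair is among those counted. When a further pair of the class is taken up, the gap at B3LYP-D3(BJ)/def2-TZVP is usually found within 0.7 kcal/mol of the gap at B3LYP-D3(BJ)/def2-SVP; the barriers themselves move at least twice as far: 4.3 kcal/mol in the median against 0.3 kcal/mol; how true either level is lies outside these numbers. Here the gap moves by 0.6 kcal/mol, which is within the allowance of 0.7 kcal/mol; the cyano member has the lower barrier at B3LYP-D3(BJ)/def2-SVP; at B3LYP-D3(BJ)/def2-TZVP the two are too close to call.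

How often such an estimate holds was counted on some computed cases of the class; for further cases it may hold less often.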